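`[CH:6]#[N+:1][O-:2].CC(=O)OC[CH:7]=[C:5](C)C`

Five atoms form the ring in which the bonds change: C6, N1 and O2 from one molecule, C5 and C7 from the other. Where do these atoms sit before anything happens? The three-atom molecule is `[CH:6]#[N+:1][O-:2]`. C6 carries a hydrogen and a triple bond to N1, N1 has the formal positive charge and O2 the formal negative one. The other molecule is the alkene `CC(=O)OC[CH:7]=[C:5](C)C`. Look at its double bond: C5 carries two methyl groups, while C7 carries one hydrogen and a methylene group attached to the oxygen of the ester.

You now have two ends on each side, C6 and O2 on one, C5 and C7 on the other. In how many ways can you pair them? In two. On the methyl-bearing carbon at carbon path, C6-C5 forms and O2-C7 forms, giving `CC(=O)OC[C@H:7]1[O:2][N:1]=[CH:6][C:5]1(C)C`. On the methyl-bearing carbon at oxygen path, C6-C7 forms and O2-C5 forms, giving `CC(=O)OC[C@@H]1C=NOC1(C)C`. With every label in place, the two reactions are `[CH:6]#[N+:1][O-:2].CC(=O)OC[CH:7]=[C:5](C)C>>CC(=O)OC[C@H:7]1[O:2][N:1]=[CH:6][C:5]1(C)C` and `[CH:6]#[N+:1][O-:2].CC(=O)OC[CH:7]=[C:5](C)C>>CC(=O)OC[C@@H:7]1[CH:6]=[N:1][O:2][C:5]1(C)C`.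

What do the two paths share? Each product is a five-membered ring built from the same five atoms. In each, C6 and N1 are joined by a double bond, where the reactant had a triple bond. C5-C7 drops to a single bond in both. N1-O2 is drawn as a single bond on both sides. What differs is the neighbour of the carbon with the two methyl groups: C5 is attached to C6 in one product and to O2 in the other.

Three questions are open. How far apart are the atoms of the new bonds at each transition state? How high does each barrier stand? And what does the calculation say when you set the two paths side by side?

Begin with the pairing of C6 to the carbon that bears the methyl groups. The optimised structure has C6-C5 at 2.12 Å and O2-C7 at 2.43 Å at the transition state of the methyl-bearing carbon at carbon path. Now pair C6 with the other alkene carbon, and the optimised structure has C6-C7 at 2.17 Å and O2-C5 at 2.41 Å at the transition state of the methyl-bearing carbon at oxygen path.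

How far have the bonds come at these points? You need one definition here: by bond order is meant the Wiberg bond order in the IAO basis, at B3LYP-D3(BJ)/def2-SVP. With that in hand, the transition state is early in both paths.

Now for the energies, and their convention comes with them: barriers are counted from the separated molecules; unless something else is named they are given in electronic energy, in the gas phase, at ωB97M-V/def2-TZVP//B3LYP-D3(BJ)/def2-SVP. How high are the two barriers? In the calculation, going from the methyl-bearing carbon at oxygen path to the methyl-bearing carbon at carbon path raises the barrier in electronic energy above the separated molecules at ωB97M-V/def2-TZVP//B3LYP-D3(BJ)/def2-SVP in the gas phase by 2.4 kcal/mol, from 14.8 kcal/mol to 17.2 kcal/mol. Here is the verdict on the pair: the methyl-bearing carbon at oxygen path is favoured over the methyl-bearing carbon at carbon path, of the paths computed.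

And the products at the far side of each barrier? The reaction energy in electronic energy between the separate, relaxed molecules of the two sides at ωB97M-V/def2-TZVP//B3LYP-D3(BJ)/def2-SVP in the gas phase on the methyl-bearing carbon at carbon path, -47.9 kcal/mol, is higher than that on the methyl-bearing carbon at oxygen path, -50.8 kcal/mol.

Do the two transition states differ in how their bonds have progressed? The two paths are about the same in the mean share of their change in bond order that the two forming bonds have made and the synchronicity, all at the transition state. What does differ is the identity of the atom pairs behind those lengths: C6 meets C5 on one path and C7 on the other, and O2 meets the remaining alkene carbon each time.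

And what do you see with the energies from the method used for the geometries themselves? The barrier in electronic energy above the separated molecules at B3LYP-D3(BJ)/def2-SVP in the gas phase on the methyl-bearing carbon at oxygen path, 10.6 kcal/mol, is lower than that on the methyl-bearing carbon at carbon path, 11.8 kcal/mol.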